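Question: for the ring closure `C/[C:6]([C:1](N)=[O:2])=[CH:5]\N>>C[C:6]1=[C:1](N)[O:2][CH:5]1N`, follow the changing bonds along the reaction path, locate the transition state and give the height of the barrier.

The bonds change within a ring of four atoms: C1, O2, C5 and C6. In the reactant `C/[C:6]([C:1](N)=[O:2])=[CH:5]\N` three of the four links of this ring are already there. C6 carries a methyl group and is joined to the amide carbon C1 by a single bond. C1 is joined to O2 by a double bond and holds an amino group. C6 is joined to C5 by a double bond, and C5 holds a hydrogen and a second amino group. The fourth link is missing, so the chain from O2 through C1 and C6 to C5 is open at its two ends.

In the product `C[C:6]1=[C:1](N)[O:2][CH:5]1N` the ring is closed. C5-O2 forms. C6-C5 drops to a single bond. C1-C6 rises to a double bond. C1-O2 drops to a single bond. The two amino groups and the methyl group stay on their atoms throughout.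

Three things are open. How long is the distance between C5 and O2 at points along the path, and what bond order goes with it? Where on the path does the transition state lie? How high is the barrier?

Two conventions come in here. On the measure of bonding, the bond orders are of Wiberg's kind, in the IAO basis. On the energies, energies are given in electronic energy at B3LYP-D3(BJ)/def2-SVP in the gas phase, unless something else is named, and a barrier is counted from the minimum at the reactant end of the path.

The thing to look at in the molecule is the gap between the carbonyl oxygen O2 and the amino-bearing carbon C5, the only place where a new link appears. The calculation gives a point on the reactant side of the path: 23% into the stretch of the path in which the bonds change, the electronic energy at B3LYP-D3(BJ)/def2-SVP in the gas phase stands at 37.8 kcal/mol above the minimum at the reactant end of the path; C5-O2 is 2.21 Å long (bond order 0.15).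

Next comes the place of the new bond's own midpoint. According to the calculation, C5-O2 is half changed at 57% of the stretch of the path in which the bonds change.

Where is the top of the path? The calculation finds that the transition state comes at 63% of that stretch, and judged by how far the bond changes have come, the transition state is central.

Beyond the top, the same two atoms are the ones to watch, now on the product side. There the calculation gives: 74% into the stretch of the path in which the bonds change, the electronic energy at B3LYP-D3(BJ)/def2-SVP in the gas phase stands at 43.5 kcal/mol above the minimum at the reactant end of the path; C5-O2 is 1.80 Å long (bond order 0.55).

Does the path pause anywhere between its two ends? In the calculation, the path has a single stage.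

What remains is the height of the climb. For the path itself the calculation gives a 44.0 kcal/mol barrier in electronic energy above the minimum at the reactant end of the path at B3LYP-D3(BJ)/def2-SVP in the gas phase. On the same geometries the second method gives a 42.3 kcal/mol barrier in electronic energy above the minimum at the reactant end of the path at ωB97M-V/def2-TZVP//B3LYP-D3(BJ)/def2-SVP in the gas phase.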